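The bonds to make and break in `CCC[C:3]#[N+:5][CH-:7]/[CH:9]=[N:8]/C>>CCC[c:3]1[n:5][cH:7][cH:9][n:8]1C` are quickly named: C3-N8 has to form, and no bond is drawn as breaking. The step drawn here, read from left to right, is a ring closure of a C-imidoyl nitrile ylide to an imidazole.

Read the open chain atom by atom. C3 carries the propyl group and is triply bonded to N5, which bears the formal plus charge. N5 is joined to C7, which bears the formal minus charge and one hydrogen. C7 is singly bonded to C9, and C9 is doubly bonded to N8, which carries the methyl group. The new bond therefore joins the two ends of this chain. The product has a five-membered ring. The bonds C3-N5, C7-C9 and C9-N8 all end up inside that ring, and each has to be redrawn.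

That leaves several open questions. How far apart are C3 and N8 at the saddle point? How much of the new bond exists there, and what has become of the three ring bonds by then? Does the charge on either end of the new bond shift as the ends meet?

By bond order is meant the Wiberg bond order in the IAO basis, by charge the IAO charge, at B3LYP-D3(BJ)/def2-SVP. The saddle point has C3-N8 at 2.58 Å at the transition state, and with it a bond order of 0.20 for C3-N8. C3-N8 has made 10% of its change in bond order. The transition state is early. Around the forming ring, the optimised structure shows a bond order of 1.20 for C7-C9 at the transition state, a bond order of 2.09 for C3-N5 and a bond order of 1.72 for C9-N8.

Now the charges on the two ends. The carbon end shows a charge of 0.03 e on C3 at the reactant end of the path, then a charge of 0.10 e on C3 at the transition state. The nitrogen end shows a charge of -0.31 e on N8 at the reactant end of the path, then a charge of -0.32 e on N8 at the transition state.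

How high is the climb to this point, and where does the step end? Unless something else is named, an energy here is an electronic energy at ωB97X-D/def2-TZVP on geometries from B3LYP-D3(BJ)/def2-SVP in the gas phase and a barrier is counted from the reactant at its lowest located minimum. In the calculation, the step has a barrier of 3.0 kcal/mol above the reactant at its lowest located minimum, in electronic energy at ωB97X-D/def2-TZVP//B3LYP-D3(BJ)/def2-SVP in the gas phase. Does a surrounding medium shift that height? The barrier, counted from the reactant at its lowest located minimum, moves by 0.8 kcal/mol on the way from the gas phase into the SMD (solvation model based on density) continuum model of acetonitrile, at B3LYP-D3(BJ)/def2-SVP, in electronic energy: the two values count as about the same. At the far end of the step, the calculation arrives at a reaction energy that comes to -63.6 kcal/mol between the reactant and the product, each at its lowest located minimum, in electronic energy at ωB97X-D/def2-TZVP//B3LYP-D3(BJ)/def2-SVP in the gas phase.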